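`CC(=O)c1ccc(-c2ccc[c:3]([N+:2]#[C-:4])c2)cc1`

Next to the reacting atoms stands a benzene ring: C3 is one of its carbons and bears an isocyano group through N2, with C4 as the terminal atom of that group. The two ring carbons flanking C3 each carry a hydrogen. The ring carbon meta to C3 on one side carries a second benzene ring through a single bond, and this second ring bears an acetyl group para to that link. The step is drawn as `CC(=O)c1ccc(-c2ccc[c:3]([N+:2]#[C-:4])c2)cc1>>CC(=O)c1ccc(-c2ccc[c:3]([C:4]#[N:2])c2)cc1`. The step drawn here, read from left to right, is a rearrangement of an isocyanide to a nitrile. In the reactant, a biphenyl, N2 has two bonded neighbours, C3 and C4, and a triple bond joins it to C4. N2 carries a formal positive charge, and C4, bonded to N2 alone, carries a formal negative charge. The product is a biphenyl with a cyano group at C3 in the place of the isocyano group. In it, C4 has two bonded neighbours, C3 and N2, and N2, bonded to C4 alone, is the terminal atom of the triple bond. The product as drawn carries no formal charge. C3-C4 is the new bond on the product side, and C3-N2 breaks. Each of these two bonds has C3 at one end, and their other ends, C4 and N2, are the two atoms of the triple bond. The two levels differ in how the energy is computed, not in the structures: the geometries are those of B3LYP-D3(BJ)/def2-SVP; by reaction energy is meant the difference between the reactant and the product, each at its lowest located minimum; electronic energies in the gas phase are used throughout. This step's reaction energy reads -19.2 kcal/mol at B3LYP-D3(BJ)/def2-SVP and -19.6 kcal/mol at ωB97M-V/def2-TZVP: a shift of -0.4 kcal/mol. Within the class, over 192 counted steps, the median shift is -0.5 kcal/mol, with eight of ten between -0.6 kcal/mol and -0.3 kcal/mol; this step, one of those counted, lies inside that span. Given a further step of the class, the reaction energy at ωB97M-V/def2-TZVP is estimated as the one at B3LYP-D3(BJ)/def2-SVP less 0.5 kcal/mol; 0.2 kcal/mol is the margin, that span's farthest reach from its median; the margin is on the shift between the two levels alone, not on how accurate either level is. On this step: -19.2 kcal/mol less 0.5 kcal/mol gives -19.7 kcal/mol; at ωB97M-V/def2-TZVP the calculation gives -19.6 kcal/mol; the difference, 0.1 kcal/mol, is inside the margin.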